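Which bonds are made and broken in `O=[C:8]1[CH2:9][CH2:7][C@@H:5]1OC(F)(F)F>>O=[C:8]=[CH2:9].FC(F)(F)O[CH:5]=[CH2:7]`, and what does its barrier come to?

C9-C7 and C5-C8 are the two bonds that break, while C9-C8 and C7-C5 each rise to a double bond. The step drawn here, read from left to right, is a [2+2] cycloreversion of a cyclobutanone to a ketene and an alkene.

The reactant, `O=[C:8]1[CH2:9][CH2:7][C@@H:5]1OC(F)(F)F`, is a four-membered ring of carbon atoms. Walk round it: C8 is joined to C9, C9 to C7, C7 to C5, and C5 back to C8. C8 is the carbonyl carbon and carries its oxygen through a double bond. C9 and C7 are methylene carbons, each with two hydrogens. C5 is the stereocentre of the molecule: it bears one hydrogen and a trifluoromethoxy group, attached through the ether oxygen. Nothing else is attached to the ring.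

Now look at where the breaking bonds lie. C9-C7 and C5-C8 stand opposite each other in the ring and share no atom, and the two ring bonds between them are C9-C8 and C7-C5. Cutting the two breaking bonds leaves two fragments with two of the ring carbons each. One fragment is `O=[C:8]=[CH2:9]`, the ketene: C8 now bears two double bonds, one to its oxygen and one to C9, and C9 keeps its two hydrogens. The other is `FC(F)(F)O[CH:5]=[CH2:7]`, the alkene: C5 and C7 are joined by a double bond, C5 still bears its hydrogen and the trifluoromethoxy group, and C7 is a methylene end. C5 is no longer a stereocentre.

Gas phase, electronic energies, barriers from the reactant at its lowest located minimum; the geometries come from B3LYP-D3(BJ)/def2-SVP. Between M06-2X/def2-TZVP and ωB97M-V/def2-TZVP this step's barrier moves by +1.8 kcal/mol: from 55.1 kcal/mol to 56.9 kcal/mol. Over 41 steps of the class, computed alike, that change has a median of +2.3 kcal/mol; its middle eight tenths run from +1.9 kcal/mol to +3.2 kcal/mol: this step lies under the lower end of that span. What to allow for on a next step of this class computed alike: 0.9 kcal/mol around the barrier at M06-2X/def2-TZVP with the class's median added, as in eight of ten or more of these steps. Tried on this step: 57.4 kcal/mol expected, 56.9 kcal/mol found at ωB97M-V/def2-TZVP: off by 0.5 kcal/mol, inside the allowance.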